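The reactant `C[C@H]1[N:3]([CH2:6][CH2:7]C)[CH2:9]1` is a three-membered ring made of the nitrogen N3, the methylene carbon C9 and a carbon that carries a methyl group. N3 also carries a propyl chain: C6 is bonded to the nitrogen, C7 is the next carbon out, and a terminal methyl group closes the chain. H9 is one of the hydrogens on C9.

The products are `C[C@H]1[N+:3]([CH2-:6])=[CH:9]1` and ethane, `C[CH3:7]`. Reading one side against the other, C7-C6 breaks, C9-H9 breaks and C7-H9 forms. The ethyl end of the chain thus leaves with a hydrogen taken from the ring carbon. What stays is drawn with a positive charge on N3, a negative charge on C6, and N3-C9 rises to a double bond. The reacting atoms H9, C9, N3, C6 and C7 form a ring of five atoms at the transition state.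

Three things are open. How do the hydrogen's two bonds change relative to each other? Where on the path does the transition state lie? How high is it?

Two conventions are needed for following the path. On energies, barriers are counted from the minimum at the reactant end of the path; unless something else is named they are given in electronic energy, in the gas phase, at B3LYP-D3(BJ)/def2-SVP. On the electronic measures, the charges are IAO charges and the bond orders are of Wiberg's kind, in the IAO basis.

What do the chain bond and the hydrogen look like in the lower part of the climb? In the calculation, at 24% of the stretch of the path in which the bonds change the electronic energy at B3LYP-D3(BJ)/def2-SVP in the gas phase is 59.4 kcal/mol above the minimum at the reactant end of the path, with C7-H9 at 2.08 Å (bond order 0.03), C7-C6 at 2.39 Å (0.77), C9-H9 at 1.09 Å (0.92).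

The next thing to look at is H9 itself, which has to pass from the ring carbon to the ethyl carbon, and the separation of the two chain carbons at the top of the profile. There, at 67% of that stretch the energy is 87.5 kcal/mol, with C7-H9 at 1.45 Å (bond order 0.46), C7-C6 at 2.73 Å (0.32), C9-H9 at 1.35 Å (0.50).

Is this the saddle point? The computed path says that the transition state lies at 67% of the stretch of the path in which the bonds change.

How is the handing over of the hydrogen timed? On this question along the path C7-H9 and C9-H9 change together.

What remains is the height of the step. The path's own summit corresponds to a barrier in electronic energy above the minimum at the reactant end of the path at B3LYP-D3(BJ)/def2-SVP in the gas phase that comes to 87.5 kcal/mol. A single-point energy on the same geometry yields a barrier in electronic energy above the minimum at the reactant end of the path at ωB97M-V/def2-TZVP//B3LYP-D3(BJ)/def2-SVP in the gas phase that comes to 96.9 kcal/mol.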